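`[CH2:1]=[N+:2]=[N-:3].CC/[CH:7]=[CH:8]/[N+](=O)[O-]>>CC[C@H:7]1[CH2:1][N:2]=[N:3][C@@H:8]1[N+](=O)[O-]`

`[CH2:1]=[N+:2]=[N-:3].CO/[CH:7]=[CH:8]/[N+](=O)[O-]>>CO[C@H:7]1[CH2:1][N:2]=[N:3][C@@H:8]1[N+](=O)[O-]`

Taken from left to right as drawn, each of the two reactions is a 1,3-dipolar cycloaddition of a diazo compound to an alkene.

The ethyl member and the methoxy member start from the same diazo compound, with its methylene end C1 joined to N2 and N2 joined to N3. In each, the second molecule on the left-hand side is an alkene with C7 and C8 as its doubly bonded carbons and a nitro group on C8. Each right-hand side is one molecule, a ring of five atoms running C1, N2, N3, C8, C7 and back to C1, with a double bond between N2 and N3. In both reactions the right-hand side has two bonds that the left-hand side lacks: C1-C7 forms and N3-C8 forms. C7-C8 drops to a single bond, and C1-N2 drops to a single bond. The formal charges drawn on N2 and N3 are gone, and no pair of bonded atoms comes apart. The one group that is changed stands on C7: an ethyl group in the ethyl member, a methoxy group in the methoxy member. On the left-hand side it sits on an alkene carbon, directly on an atom whose bonds change. On the right-hand side it sits on the ring carbon C7, which carries the new bond C1-C7 and is joined to C8, the ring carbon of the new bond N3-C8.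

Lower means further towards the negative; at 1.0 kcal/mol or less apart, two reaction energies are too close to call; for both members the reaction energy is taken between the separate, relaxed molecules of the two sides, right-hand side less left-hand side; the four numbers rest on the structures optimised at B3LYP-D3(BJ)/def2-SVP; only the level changes; the reaction energies stay electronic and in the gas phase.

At B3LYP-D3(BJ)/def2-SVP, -29.9 kcal/mol is computed as the reaction energy of the ethyl member, -24.0 kcal/mol as that of the methoxy member, so that the ethyl member lies 5.9 kcal/mol lower.

The ethyl member's reaction energy at B3LYP-D3(BJ)/def2-TZVP amounts to -25.8 kcal/mol, the methoxy member's to -20.8 kcal/mol; the difference comes to 5.0 kcal/mol, and the lower value belongs to the ethyl member.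

The difference, the methoxy member's reaction energy less the ethyl member's, is what a formal exchange would cost or give: the methoxy member's reaction forwards together with the ethyl member's backwards.

Between B3LYP-D3(BJ)/def2-SVP and B3LYP-D3(BJ)/def2-TZVP the shifts in reaction energy are +4.1 kcal/mol for the ethyl member, +3.2 kcal/mol for the methoxy member; the difference between the two changes by 0.9 kcal/mol, from +5.9 kcal/mol to +5.0 kcal/mol.

For 134 counted pairs from 154 reactions of the class, a pair's difference changes by a median of 0.6 kcal/mol, against 4.3 kcal/mol for a reaction energy alone, both as sizes; in eight pairs out of ten the change is 1.1 kcal/mol or less; 94 pairs can be ranked at B3LYP-D3(BJ)/def2-SVP, and at B3LYP-D3(BJ)/def2-TZVP the ranking is unchanged in 82, reversed in none and lost, as too close, in 12; this pair is one of the pairs counted for the class.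

If a further pair from the class is to be judged, the difference at B3LYP-D3(BJ)/def2-SVP is kept as the estimate at B3LYP-D3(BJ)/def2-TZVP, with 1.1 kcal/mol either way covering eight cases out of ten; of the 94 ranked pairs the ranking survives in 82; for a single reaction energy the median shift is 4.3 kcal/mol: at least twice a difference's 0.6 kcal/mol; the accuracy of either level is not what these counts test.

Carried over unchanged, this pair's difference would be off by 0.9 kcal/mol, within the 1.1 kcal/mol allowed; at B3LYP-D3(BJ)/def2-SVP as at B3LYP-D3(BJ)/def2-TZVP, the lower reaction energy belongs to the ethyl member.

How often such an estimate holds was counted on some computed cases of the class; for further cases it may hold less often.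

With the geometries unchanged, a better level, ωB97M-V/def2-TZVP, gives reaction energies of -35.9 kcal/mol for the ethyl member and -31.5 kcal/mol for the methoxy member.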